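The bonds to be made and broken are read from `C[C:6]1=[CH:7][CH2:3][CH2:5][CH:4]=[C:12]1c1ccccn1.Cl[C:11]#[CH:10]>>C[c:6]1[cH:7][cH:3][cH:5][cH:4][c:12]1-c1ccccn1.Cl[CH:11]=[CH2:10]`: H3-C10 and H5-C11 form, H3-C3 and C5-H5 break. C3 and C5 are neighbouring ring carbons of the six-membered ring in `C[C:6]1=[CH:7][CH2:3][CH2:5][CH:4]=[C:12]1c1ccccn1`, and each gives up one hydrogen. In the drawn ring, C6-C7 and C4-C12 are the two double bonds, with C6 carrying the methyl group and C12 the pyridine ring. The two hydrogens go to the two carbons of the triple bond in `[CH:10]#[C:11]Cl`: H3 to C10, and H5 to C11, the carbon that bears chlorine. C3-C5 gains double-bond character as the six-membered ring becomes the benzene ring of `Cc1ccccc1-c1ccccn1`. C10-C11 is triple on the left and double in `C=CCl`. The step drawn here, read from left to right, is a transfer of two hydrogens from a cyclohexadiene to an alkyne, drawn as one step.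

The saddle point and the minima on both sides were optimised at B3LYP-D3(BJ)/def2-SVP, and every other level here is a single point on those geometries. How high does this saddle point lie at that level? What do two other levels give on those structures, and how large is the shift at each?

What follows is electronic energy at B3LYP-D3(BJ)/def2-SVP in the gas phase, with each barrier counted from the separated molecules, wherever nothing else is named. For the transfer of H3 and H5, the calculation finds a 22.4 kcal/mol barrier at B3LYP-D3(BJ)/def2-SVP in the gas phase, in electronic energy, above the separated molecules. A change of basis set gives a 25.8 kcal/mol barrier at B3LYP-D3(BJ)/def2-TZVP//B3LYP-D3(BJ)/def2-SVP in the gas phase, in electronic energy, above the separated molecules. A third level gives a 20.2 kcal/mol barrier at PBE0-D3(BJ)/def2-SVP//B3LYP-D3(BJ)/def2-SVP in the gas phase, in electronic energy, above the separated molecules.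

Now the reaction energies. The level of the geometry gives a reaction energy of -60.5 kcal/mol at B3LYP-D3(BJ)/def2-SVP in the gas phase, in electronic energy, between the separate, relaxed molecules of the two sides. The change of basis set brings a reaction energy of -59.7 kcal/mol at B3LYP-D3(BJ)/def2-TZVP//B3LYP-D3(BJ)/def2-SVP in the gas phase, in electronic energy, between the separate, relaxed molecules of the two sides. The third level brings a reaction energy of -60.4 kcal/mol at PBE0-D3(BJ)/def2-SVP//B3LYP-D3(BJ)/def2-SVP in the gas phase, in electronic energy, between the separate, relaxed molecules of the two sides.

How large is each shift of the barrier against the level of the geometry? For the basis set, in electronic energy in the gas phase, the change from B3LYP-D3(BJ)/def2-SVP to B3LYP-D3(BJ)/def2-TZVP//B3LYP-D3(BJ)/def2-SVP raises the barrier, counted from the separated molecules, by 3.4 kcal/mol. For the third level, in electronic energy in the gas phase, the change from B3LYP-D3(BJ)/def2-SVP to PBE0-D3(BJ)/def2-SVP//B3LYP-D3(BJ)/def2-SVP lowers the barrier, counted from the separated molecules, by 2.2 kcal/mol. Outside that comparison, ωB97M-V/def2-TZVP, which benchmarks usually find more accurate, gives this step a barrier of 33.2 kcal/mol and a reaction energy of -56.4 kcal/mol on the same geometries.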